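How high is the barrier of this step, and how much does that number change from one level of theory to another?

Let us start with the drawing: `Cc1ccc([C:2](=[O:5])/[CH:9]=[C:7](/C(F)(F)F)[O:4][SiH3:3])cc1>>Cc1ccc(/[C:2]([O:5][SiH3:3])=[CH:9]/[C:7](C(F)(F)F)=[O:4])cc1`. On the left, the silyl group sits on O4, and O4 is bonded to C7. C7 carries the trifluoromethyl group and is double-bonded to C9, which bears a single hydrogen. C9 is joined to C2, and C2 carries the carbonyl oxygen O5 and a benzene ring with a methyl group para to C2.

Now compare the two sides, atom by atom. O5-Si3 forms and O4-Si3 breaks. C7-O4 rises to a double bond, and O5-C2 drops to a single bond. C2-C9 rises to a double bond, and C9-C7 drops to a single bond. The silyl group has changed oxygens, and the carbon bearing the trifluoromethyl group is now the carbonyl carbon.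

As drawn, from left to right, this step is a 1,5-shift of a silyl group between the two oxygens of a silyl enol ether of a 1,3-dicarbonyl compound.

Now to your question. The saddle point and the minima on both sides were optimised at B3LYP-D3(BJ)/def2-SVP, the level at which the geometry was found. Every other level here is a single point on those geometries. That leaves three open questions. What does going to each of the other levels do to the barrier? How high is the barrier at each level? And what energy separates the two sides of the step?

Unless something else is named, an energy here is an electronic energy at B3LYP-D3(BJ)/def2-SVP in the gas phase, and a barrier is counted from the reactant at its lowest located minimum.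

Take the shifts in turn. In electronic energy in the gas phase, the change from B3LYP-D3(BJ)/def2-SVP to M06-2X/6-311+G(d,p)//B3LYP-D3(BJ)/def2-SVP raises the barrier, counted from the reactant at its lowest located minimum, by 2.5 kcal/mol. For the remaining level, in electronic energy in the gas phase, the change from B3LYP-D3(BJ)/def2-SVP to PBE0-D3(BJ)/def2-SVP//B3LYP-D3(BJ)/def2-SVP lowers the barrier, counted from the reactant at its lowest located minimum, by 1.2 kcal/mol.

With the shifts in hand, we can turn to the barriers themselves. At the level of the geometry, the calculation has a barrier in electronic energy above the reactant at its lowest located minimum at B3LYP-D3(BJ)/def2-SVP in the gas phase that comes to 5.8 kcal/mol. The next single point gives a barrier in electronic energy above the reactant at its lowest located minimum at M06-2X/6-311+G(d,p)//B3LYP-D3(BJ)/def2-SVP in the gas phase that comes to 8.3 kcal/mol. The remaining one gives a barrier in electronic energy above the reactant at its lowest located minimum at PBE0-D3(BJ)/def2-SVP//B3LYP-D3(BJ)/def2-SVP in the gas phase that comes to 4.6 kcal/mol.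

Now the two ends of the step, taken in the same order of levels. For the molecules on the two sides, the computed result is a reaction energy in electronic energy between the separate, relaxed molecules of the two sides at B3LYP-D3(BJ)/def2-SVP in the gas phase that comes to 0.7 kcal/mol. Next comes a reaction energy in electronic energy between the separate, relaxed molecules of the two sides at M06-2X/6-311+G(d,p)//B3LYP-D3(BJ)/def2-SVP in the gas phase that comes to 0.9 kcal/mol. The remaining single point has a reaction energy in electronic energy between the separate, relaxed molecules of the two sides at PBE0-D3(BJ)/def2-SVP//B3LYP-D3(BJ)/def2-SVP in the gas phase that comes to 0.8 kcal/mol.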